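`O=[N+]([O-])c1ccc([C@@:8]2(C(F)(F)F)[CH2:7][C:5](=O)[O:3]2)cc1`

C8 bears a trifluoromethyl group and a para-nitrophenyl group, and it is also the ring atom that holds O3 on one side and C7 on the other. The lactone `O=[C:5]1[CH2:7][C@@:8](c2ccc([N+](=O)[O-])cc2)(C(F)(F)F)[O:3]1` is a four-membered ring made of C8, O3, the carbonyl carbon C5 and the methylene carbon C7. What has to be known at the outset is which ring bonds can go. Two splits are open to a ring of four, and the two bonds that one split breaks are the two that the other keeps.

On the path that loses carbon dioxide, `O=[N+]([O-])c1ccc([C@@:8]2(C(F)(F)F)[CH2:7][C:5](=O)[O:3]2)cc1>>O=[C:5]=[O:3].O=[N+]([O-])c1ccc([C:8](C(F)(F)F)=[CH2:7])cc1`, C7-C5 and C8-O3 break. C5 and O3 depart as carbon dioxide, with O3-C5 rising to a double bond, and C7-C8 rises to a double bond in the alkene `C=C(c1ccc([N+](=O)[O-])cc1)C(F)(F)F`. On the path that loses a ketene, `O=[N+]([O-])c1ccc([C@@:8]2(C(F)(F)F)[CH2:7][C:5](=O)[O:3]2)cc1>>O=[C:5]=[CH2:7].O=[N+]([O-])c1ccc([C:8](C(F)(F)F)=[O:3])cc1`, C7-C8 and O3-C5 break. C5 and C7 depart as the ketene `C=C=O`, with C7-C5 rising to a double bond, and C8-O3 rises to a double bond in the ketone `O=C(c1ccc([N+](=O)[O-])cc1)C(F)(F)F`.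

What would one expect from the structures alone? The forecaster reasoned that C8 would take on carbocation-like character as C8-O3 broke on the carbon dioxide path. The forecaster argued that a trifluoromethyl group beside such a centre would be severely destabilising, and that the nitroaryl group would offer scant benzylic stabilisation. On the ketene path the forecaster expected negative charge to gather on O3 as O3-C5 broke. The forecaster thought that the two groups on C8 would stabilise that charge by induction, and that the trifluoromethyl ketone would be a comfortable product. The forecaster expected that the loss of a ketene path would have the lower barrier, and it guessed a figure for the gap.

The level is ωB97M-V/def2-TZVP//B3LYP-D3(BJ)/def2-SVP in the gas phase and the energies are given in electronic energy, unless something else is named; a barrier is counted from the reactant at its lowest located minimum. As to the order of the two barriers, the blind forecast that the loss of a ketene path would have the lower barrier does not hold: the barrier in electronic energy above the reactant at its lowest located minimum at ωB97M-V/def2-TZVP//B3LYP-D3(BJ)/def2-SVP in the gas phase on the loss of a ketene path, 57.5 kcal/mol, is higher than that on the loss of carbon dioxide path, 47.5 kcal/mol. The blind forecast of 7.0 kcal/mol for the gap by which the loss of a ketene path would lie below the other, both barriers taken in electronic energy above the reactant at its lowest located minimum at ωB97M-V/def2-TZVP//B3LYP-D3(BJ)/def2-SVP in the gas phase, came out 17.0 kcal/mol too large.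

Where does that leave the two paths? The loss of carbon dioxide path is favoured over the loss of a ketene path, of the paths computed, and the barrier in electronic energy above the reactant at its lowest located minimum at ωB97M-V/def2-TZVP//B3LYP-D3(BJ)/def2-SVP in the gas phase of the loss of carbon dioxide path lies 10.0 kcal/mol below that of the loss of a ketene path. What of the two end points? The reaction energy in electronic energy between the separate, relaxed molecules of the two sides at ωB97M-V/def2-TZVP//B3LYP-D3(BJ)/def2-SVP in the gas phase on the loss of carbon dioxide path, -9.8 kcal/mol, is lower than that on the loss of a ketene path, 32.9 kcal/mol.

Two barriers are two numbers, and a sceptic will want to look at the transition states behind them. One definition is needed for that: by bond order is meant the Wiberg bond order in the IAO basis, by charge the IAO charge, at B3LYP-D3(BJ)/def2-SVP. How far have the breaking bonds come on each path? The mean share of their change in bond order that the two breaking bonds have made at the transition state of the loss of a ketene path, 63%, and that at the transition state of the loss of carbon dioxide path, 59%, are about the same. Do the two breaking bonds of one path keep pace with each other? The synchronicity at the transition state of the loss of carbon dioxide path, 0.63, is smaller than that at the transition state of the loss of a ketene path, 0.94, and C8-O3 is further along than C7-C5 at the transition state of the loss of carbon dioxide path. Where does each saddle point sit along its own path? The transition state of the loss of carbon dioxide path is central, while the transition state of the loss of a ketene path is late.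

Which ring atoms carry what charge at these two points? Start with the carbon that bears both groups: the charge on C8 at the transition state of the loss of carbon dioxide path, 0.16 e, is more negative than that at the transition state of the loss of a ketene path, 0.29 e. At the carbonyl carbon, the charge on C5 at the transition state of the loss of a ketene path, 0.50 e, is more negative than that at the transition state of the loss of carbon dioxide path, 0.57 e. The ring oxygen comes next: the charge on O3 at the transition state of the loss of a ketene path, -0.48 e, is more positive than that at the transition state of the loss of carbon dioxide path, -0.51 e. That leaves the methylene carbon, where the charge on C7 at the transition state of the loss of carbon dioxide path, -0.37 e, is more positive than that at the transition state of the loss of a ketene path, -0.43 e. Does the charge on C7 go along with the barrier in this pair?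

In this pair the lower barrier in electronic energy above the reactant at its lowest located minimum at ωB97M-V/def2-TZVP//B3LYP-D3(BJ)/def2-SVP in the gas phase goes with the less negative charge on C7 at the transition state.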